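`[CH3:6][C@@:7]1([c:8]2nc(C(=O)NCc3ccc(cc3)F)c(c([nH]2)=O)O)[N:3](C(=O)C)[CH2:1][CH2:5][CH2:2][CH2:4]1`

An acetyl group sits on N3, and next door C7 carries the methyl C6 and, through C8, a hydroxypyrimidinone ring bearing a fluorobenzyl amide on its far side. Here is the molecule: `[CH3:6][C@@:7]1([c:8]2nc(C(=O)NCc3ccc(cc3)F)c(c([nH]2)=O)O)[N:3](C(=O)C)[CH2:1][CH2:5][CH2:2][CH2:4]1`. The ring that moves runs C1-C5-C2-C4-C7-N3, with N3 bonded back to C1. The step is a piperidine ring passing out of its chair. In the chair, C6 on C7 is axial and C8 on C7 is equatorial. A chair stands at the start and a boat-like form at the end.

The forecaster began at N3, reading the acetyl nitrogen as flat and conjugated, which made distorting that end of the ring cheaper than in a plain cyclohexane. The forecaster saw C7 as a crowded quaternary centre beside that amide, with the equatorial aryl ring pressing on the acetyl group, and judged the chair strained from the outset, though partly relieved if the acetyl oxygen accepted a hydrogen bond from the hydrogen on the ring nitrogen beside C8. That contact seemed likely to survive some twisting, as the torsion about N3-C7 could adapt. Leaving the chair was therefore forecast to cost less than in an unsubstituted ring, for twisting around C7 and N3 eased the aryl-acetyl clash and freed the axial methyl C6 from the axial hydrogens on C2 and C1. Against that, the forecaster set new eclipsing along C5-C2 and C2-C4 and the torsions driven through eclipsed positions at the carbon end. The barrier was placed a little under the customary value, and the twist-boat only a little above the start, with relief of strain paying for much of the usual penalty. The fluorobenzyl amide was dismissed as a remote spectator.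

The source of both geometries and energies is a neural network potential named OrbMol v2. The angle sum at N3 goes from about 345° in the chair to 349° in the transition state and to about 345° in the boat-like form. The ring's puckering amplitude is 0.57 Å in the chair, 0.57 Å in the transition state and 0.75 Å in the boat-like form. Barriers start from the starting minimum, in gas-phase electronic energy. The path crosses a 7.8 kcal/mol barrier at the transition state. The path was traced from a single starting conformer. Counted from the start, the final form is 3.4 kcal/mol higher. The boat-like form then faces a barrier of 4.4 kcal/mol for the way back. The potential was trained to match ωB97M-V with def2-TZVPD. The guess of 8.5 kcal/mol for the barrier came out 0.7 kcal/mol too high. For the end minus the start the guess came to 3.5 kcal/mol, 0.1 kcal/mol too high. Whether this chair is the lower of the two was not computed. The inverted chair lies beyond this step and was not computed.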